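Before trusting a figure for this reaction I want to know what changes in it. The reactant is `Nc1ncc[cH:6][n:4]1`, a six-membered ring with two ring nitrogens and an amino group on the carbon between them. The product is `Nc1ncc[c-:6][nH+:4]1`. Reading one drawing against the other, the hydrogen H6 leaves the ring carbon C6 and ends on the neighbouring ring nitrogen N4. So C6-H6 breaks and N4-H6 forms, and the drawing of the product puts a negative formal charge on C6 and a positive one on N4. The reacting atoms N4, H6 and C6 form a ring of three atoms at the transition state. Which other reactions change the same two bonds, and what can they tell about this one before it is treated by itself?

The members of the class share this much: N4-H6 forms, and C6-H6 breaks, from one reactant molecule, in the data set of Grambow, Pattanaik and Green, computed anew at B3LYP-D3(BJ)/def2-SVP. Nothing else is shared by rule. The numbers of the class are counted over 52 of the reactions of this class from the data set of Grambow, Pattanaik and Green that we have computed anew, drawn by lot, each with a path of our own that joins its two ends.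

A sceptic asks next how good such a collection is as a guide to its own entries. To put that in energies a convention has to be fixed: what follows is electronic energy at ωB97M-V/def2-TZVP on geometries from B3LYP-D3(BJ)/def2-SVP in the gas phase wherever nothing else is named, with each barrier counted from the minimum at the reactant end of the path. Tested on itself, the card shows a mean absolute error of 8.9 kcal/mol for the card's own estimate of the barrier in electronic energy (the median of the other members), each member left out in turn. How often does it land close? Counted over the same reactions, for 10% of the members the left-out estimate lies within two kcal/mol of the calculated barrier.

With that margin in mind, where does the middle of the collection lie? The anchor is a median barrier of the class of 75.6 kcal/mol in electronic energy above the minimum at the reactant end of the path. Toward the upper end of the spread stands a 90th-percentile barrier of the class of 88.3 kcal/mol. The other side of the path is described by a median reaction energy of the class of 51.0 kcal/mol in electronic energy.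

What does the card then say for the hydrogen shift in the aminopyrimidine drawn above? Held against the later calculation, the class card's estimate of 75.3 kcal/mol for the barrier in electronic energy above the minimum at the reactant end of the path at ωB97M-V/def2-TZVP//B3LYP-D3(BJ)/def2-SVP in the gas phase, made without this reaction, came out 13.0 kcal/mol too low.

What is the value it was held against? For this reaction itself the calculation finds a barrier of 88.3 kcal/mol in electronic energy above the minimum at the reactant end of the path at ωB97M-V/def2-TZVP//B3LYP-D3(BJ)/def2-SVP in the gas phase. And where does the path end? The product with its two formal charges lies at a reaction energy of 44.6 kcal/mol in electronic energy between the minima at the two ends of the path at ωB97M-V/def2-TZVP//B3LYP-D3(BJ)/def2-SVP in the gas phase. As to the place of the saddle point along the path, this is a central transition state.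

The energies are one test; the geometry is another. How long are the two changing bonds where the hydrogen sits between C6 and N4? The collection has a median N4-H6 length of 1.18 Å at the transition states of the class and a 10th-percentile N4-H6 length of 1.12 Å. For the new bond to nitrogen, the class card's estimate of 1.18 Å for N4-H6 at the transition state, made without this reaction, came out exactly right. For the bond to carbon, the class card's estimate of 1.39 Å for C6-H6 at the transition state, made without this reaction, came out 0.02 Å too long. The optimised saddle point of this reaction has lengths of 1.18 Å for N4-H6 and 1.37 Å for C6-H6 at the transition state.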